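Student: What happens when this thiocyanate turns into its isothiocyanate, and how high is the climb?

Tutor: Begin with the drawing: `FC(F)(F)c1ccc([C@H:2]([CH:4]=[CH2:6])[S:5][C:7]#[N:1])cc1>>FC(F)(F)c1ccc(/[CH:2]=[CH:4]/[CH2:6][N:1]=[C:7]=[S:5])cc1`. C2 carries one hydrogen, the aryl ring with its trifluoromethyl group, the alkene carbon C4 and the sulfur S5. C6 is the methylene end of that alkene. S5 is joined to C7, and C7 is joined to N1 by a triple bond. On the right-hand side, N1 is bonded to C6 and C2 has lost its sulfur. So N1-C6 forms and S5-C2 breaks. C4-C6 drops to a single bond, N1-C7 drops to a double bond, and C2-C4 and S5-C7 each rise to a double bond.

The step drawn here, read from left to right, is a [3,3]-sigmatropic rearrangement of an allylic cyanate or thiocyanate to an isocyanate or isothiocyanate.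

From the structures one would expect C2, C4, C6, N1, C7 and S5 to form a cyclic array, and one would expect a single transition state with no intermediate. The forecaster reasoned that the aryl ring should ease the loosening of S5-C2. It reasoned that the new C2-C4 double bond would be conjugated with that ring. The trifluoromethyl group should blunt the help at C2 somewhat, but the forecaster argued that the conjugation would remain. The forecaster thought the isothiocyanate linkage should be the more stable one, and it concluded that the step would run downhill with a barrier eased by these effects. The forecaster expected S5-C2 to stretch ahead of N1-C6, since it judged S5-C2 weak and judged N1-C6 slow to form. It expected the transition state to lie roughly midway between the two ends.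

Now let us walk the path. Unless something else is named, an energy here is an electronic energy at B3LYP-D3(BJ)/def2-SVP in the gas phase and a barrier is counted from the minimum at the reactant end of the path. The charges are IAO charges and the bond orders are of Wiberg's kind, in the IAO basis.

Look at N1-C6 and S5-C2 on the climb: the point at 26% of the stretch of the path in which the bonds change has an electronic energy at B3LYP-D3(BJ)/def2-SVP in the gas phase of 9.8 kcal/mol above the minimum at the reactant end of the path, with 2.63 Å for N1-C6 (bond order 0.07), 2.37 Å for S5-C2 (0.53).

Where does the transition state lie? The transition state is reached at 49% of the stretch of the path in which the bonds change. In terms of bond change, the blind forecast that the transition state would be central holds: at the transition state the two forming and breaking bonds stand, on average, at 46% of their change in bond order; under 40% counts as early and over 60% as late, so it is central; the per cent of the stretch measures something else, the place on the way.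

Do the two bonds change together or one after the other? The blind forecast that S5-C2 would change before N1-C6 along the path holds: along the path N1-C6 lags behind S5-C2. S5-C2 is half changed at 34% of the stretch of the path in which the bonds change, and N1-C6 is half changed at 64% of that stretch.

How many stages does the path have? The blind forecast that the path would run in one stage holds: the path runs in one stage.

How high is the top? With the larger basis, the calculation gives a barrier of 22.7 kcal/mol at ωB97M-V/def2-TZVP//B3LYP-D3(BJ)/def2-SVP in the gas phase, in electronic energy, above the minimum at the reactant end of the path. The path's own figure is a barrier of 12.3 kcal/mol at B3LYP-D3(BJ)/def2-SVP in the gas phase, in electronic energy, above the minimum at the reactant end of the path. The blind forecast of 23.0 kcal/mol for the barrier in electronic energy above the minimum at the reactant end of the path at B3LYP-D3(BJ)/def2-SVP in the gas phase was 10.7 kcal/mol too high.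

On the other side of the top, look again at N1-C6 and S5-C2: the point at 75% of the stretch of the path in which the bonds change has an electronic energy at B3LYP-D3(BJ)/def2-SVP in the gas phase of 3.6 kcal/mol above the minimum at the reactant end of the path, with 1.71 Å for N1-C6 (bond order 0.72), 2.86 Å for S5-C2 (0.07).

The path goes on beyond the point at 75% of that stretch: the energy there is still 20.1 kcal/mol above the minimum at the product end of the path. The whole step has a -16.5 kcal/mol reaction energy at B3LYP-D3(BJ)/def2-SVP in the gas phase, in electronic energy, between the minima at the two ends of the path. With the geometries unchanged, a better level, ωB97M-V/def2-TZVP, gives this step a reaction energy of -7.3 kcal/mol.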